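Bonds to make, read off `O=[C:2]=[CH:6]Cl.O=[C:8]=[CH:9]F>>O=[C:2]1[C@@H:6](Cl)[C:8](=O)[C@@H:9]1F`: C6-C8 and C2-C9 are the new ones. C6-C2 drops to a single bond, and C9-C8 drops to a single bond. Each new bond joins the carbonyl carbon of one molecule to the halogen-bearing carbon of the other: C8 to C6, which carries the chlorine, and C2 to C9, which carries the fluorine. Walking round the product gives C2, C6, C8, C9 and back to C2, a four-membered ring with the two carbonyl carbons opposite each other. Every atom of the two molecules on the left is still there on the right. The step drawn here, read from left to right, is a [2+2] cycloaddition of two ketenes to a cyclobutane-1,3-dione.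

The geometries belong to one level: the saddle point and the minima on both sides were optimised at B3LYP-D3(BJ)/def2-SVP in the gas phase, and every other level here is a single point on those geometries. How high does the saddle point stand over the two separated molecules? How far does that number differ from one level to the next? And where does the ring product end up at each level? What follows is electronic energy at B3LYP-D3(BJ)/def2-SVP in the gas phase wherever nothing else is named, with each barrier counted from the separated molecules.

Shifts before barriers, with the geometry's own level as the reference. Begin with a level on the other basis set: in electronic energy in the gas phase, the change from B3LYP-D3(BJ)/def2-SVP to B3LYP/6-31G(d)//B3LYP-D3(BJ)/def2-SVP raises the barrier, counted from the separated molecules, by 3.5 kcal/mol (this shift includes the effect of dropping the dispersion correction). Staying on that basis set for one more level, in electronic energy in the gas phase, the change from B3LYP-D3(BJ)/def2-SVP to B3LYP-D3(BJ)/6-31G(d)//B3LYP-D3(BJ)/def2-SVP lowers the barrier, counted from the separated molecules, by 1.2 kcal/mol. Now another functional and another basis set at once: in electronic energy in the gas phase, the change from B3LYP-D3(BJ)/def2-SVP to M06-2X/6-311+G(d,p)//B3LYP-D3(BJ)/def2-SVP raises the barrier, counted from the separated molecules, by 4.3 kcal/mol. One more functional and basis set completes the series: in electronic energy in the gas phase, the change from B3LYP-D3(BJ)/def2-SVP to ωB97M-V/def2-TZVP//B3LYP-D3(BJ)/def2-SVP raises the barrier, counted from the separated molecules, by 6.2 kcal/mol.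

Now the barriers themselves, in the same order. The reference level itself has a barrier in electronic energy above the separated molecules at B3LYP-D3(BJ)/def2-SVP in the gas phase that comes to 4.3 kcal/mol. On the other basis set, the calculation has a barrier in electronic energy above the separated molecules at B3LYP/6-31G(d)//B3LYP-D3(BJ)/def2-SVP in the gas phase that comes to 7.8 kcal/mol. The next level on that basis set carries a barrier in electronic energy above the separated molecules at B3LYP-D3(BJ)/6-31G(d)//B3LYP-D3(BJ)/def2-SVP in the gas phase that comes to 3.1 kcal/mol. Then comes a barrier in electronic energy above the separated molecules at M06-2X/6-311+G(d,p)//B3LYP-D3(BJ)/def2-SVP in the gas phase that comes to 8.6 kcal/mol. The series ends with a barrier in electronic energy above the separated molecules at ωB97M-V/def2-TZVP//B3LYP-D3(BJ)/def2-SVP in the gas phase that comes to 10.5 kcal/mol.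

Now the reaction energies, level by level, in the same order. The reference level has a reaction energy in electronic energy between the separate, relaxed molecules of the two sides at B3LYP-D3(BJ)/def2-SVP in the gas phase that comes to -37.7 kcal/mol. On the other basis set, the calculation has a reaction energy in electronic energy between the separate, relaxed molecules of the two sides at B3LYP/6-31G(d)//B3LYP-D3(BJ)/def2-SVP in the gas phase that comes to -35.4 kcal/mol. The next level on that basis set carries a reaction energy in electronic energy between the separate, relaxed molecules of the two sides at B3LYP-D3(BJ)/6-31G(d)//B3LYP-D3(BJ)/def2-SVP in the gas phase that comes to -40.0 kcal/mol. Then comes a reaction energy in electronic energy between the separate, relaxed molecules of the two sides at M06-2X/6-311+G(d,p)//B3LYP-D3(BJ)/def2-SVP in the gas phase that comes to -37.4 kcal/mol. The series ends with a reaction energy in electronic energy between the separate, relaxed molecules of the two sides at ωB97M-V/def2-TZVP//B3LYP-D3(BJ)/def2-SVP in the gas phase that comes to -37.7 kcal/mol.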